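`CC(=O)[N-:2]/[N+:5](C)=[N:9]/C.CO/[CH:8]=[CH:6]/C>>CO[C@H:8]1[N:9](C)[N:5](C)[N:2](C(C)=O)[C@@H:6]1C`

`CC(=O)[N-:2]/[N+:5](C)=[N:9]/C.C/[CH:6]=[CH:8]/CC#N>>CC(=O)[N:2]1[N:5](C)[N:9](C)[C@H:8](CC#N)[C@H:6]1C`

As drawn, from left to right, either reaction is a 1,3-dipolar cycloaddition of an azimine to an alkene.

The methoxy member and the cyanomethyl member share one azimine, an open chain of three nitrogens. N2 carries the acetyl group and a formal negative charge, N5 carries a methyl group and a formal positive charge, and N9, joined to N5 by a double bond, carries another methyl group. Each alkene partner has a methyl group on C6, and in each the double bond joins C6 to C8. The same two bonds form in both reactions: N9-C8 and N2-C6. No bond breaks outright. As drawn, N9-N5 drops to a single bond, C8-C6 drops to a single bond, and the formal charges are gone from the products. The one group that is changed stands on C8, an atom that gains a bond: the methoxy member has a methoxy group there, attached through its oxygen, and the cyanomethyl member has a methylene bonded to C8 and to the cyano group. Each product is a saturated five-membered ring of three nitrogens and two carbons. The ring runs N2, N5, N9, C8, C6 and back to N2, with the acetyl group on N2, methyl groups on N5, N9 and C6, and the varied group on C8.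

Which barrier is the lower is said only for gaps over 1.0 kcal/mol; the numbers compared are barriers at B3LYP-D3(BJ)/def2-SVP in the gas phase; the zero of both barriers is the separated molecules; each structure is optimised at B3LYP-D3(BJ)/def2-SVP, and the harmonic frequencies are computed on it at the same level; 298.15 K and 1 atm, ideal gas, are the conditions of the free energies; the free energy, unlike the electronic energy, counts that two separate molecules give up free motion to reach one saddle point.

In electronic energy one finds a barrier of 9.1 kcal/mol for the methoxy member and of 6.7 kcal/mol for the cyanomethyl member; the gap is 2.4 kcal/mol, and the lower barrier is the cyanomethyl member's.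

The methoxy member's barrier stands at 24.6 kcal/mol and the cyanomethyl member's at 23.0 kcal/mol in free energy, a gap of 1.6 kcal/mol with the cyanomethyl member as the lower.

Between electronic energy and free energy the two barriers move by +15.5 kcal/mol (the methoxy member) and +16.3 kcal/mol (the cyanomethyl member); the gap between the two, counted as the cyanomethyl member's barrier less the methoxy member's, changes from -2.4 kcal/mol to -1.6 kcal/mol, by 0.8 kcal/mol.

Taking the counted pairs of the class together, 192 pairs of 165 reactions, 15.6 kcal/mol is the median size of a barrier's move and 0.5 kcal/mol that of a gap's; eight of ten gaps move by 0.9 kcal/mol or less; among the 120 pairs with a called gap in electronic energy the order is the same in free energy for 101, the other way round for none and too close to call for 19; the count takes in this pair too.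

For a further pair of this class, the estimate of the gap in free energy is the gap in electronic energy, to within 0.9 kcal/mol in eight cases of ten; the barriers themselves move at least twice as far: 15.6 kcal/mol in the median against 0.5 kcal/mol; these numbers leave aside how near the harmonic treatment comes to the truth.

Here the gap moves by 0.8 kcal/mol, which is within the allowance of 0.9 kcal/mol; the pair's order holds: the cyanomethyl member has the lower barrier in electronic energy and in free energy.

How often such an estimate holds was counted on some computed cases of the class; for further cases it may hold less often.

The members are compared by their exo transition states, and the endo ones are left out. Endo and exo go by the alkene's methyl group here, and not by the group that is varied. With the geometries unchanged, a better level, ωB97M-V/def2-TZVP, gives electronic barriers of 16.6 kcal/mol for the methoxy member and 14.6 kcal/mol for the cyanomethyl member.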